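Start with the groups on the reacting atoms, as drawn: `ClC=[C:1]=[O:7].CC(C)[C:6](C)=[C:8]=O>>CC(C)[C@:6]1(C)/[C:1](=C/Cl)[O:7][C:8]1=O`. The step drawn here, read from left to right, is a [2+2] cycloaddition of two ketenes to a 4-alkylidene beta-lactone (the diketene type).

The left-hand molecule, `[O:7]=[C:1]=CCl`, is chloroketene. Its central ketene carbon, C1, has a double bond to O7 and a double bond to an unlabelled carbon that bears one chlorine and one hydrogen. The chlorine therefore sits next to the reacting atom C1, and not on it. The other molecule, `C[C:6](=[C:8]=O)C(C)C`, is a ketene with two carbon groups on its end carbon: C6 bears a methyl group and an isopropyl group and has a double bond to C8. C8 is the central ketene carbon of this partner and has a double bond to its own oxygen. Neither C1, C6 nor C8 carries a hydrogen.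

The new bonds pair the two molecules crosswise. C6 of the dialkyl ketene bonds to C1 of chloroketene, and O7 of chloroketene bonds to C8 of the dialkyl ketene. So two bonds form, C6-C1 and C8-O7. The C6-C8 bond drops to a single bond, and the C1-O7 bond drops to a single bond.

The product, `CC(C)[C@@:6]1(C)[C:8](=O)[O:7]/[C:1]1=C\Cl`, has a new four-membered ring made of C6, C1, O7 and C8. C6 is now a ring carbon with four different groups on it, drawn with one defined configuration. C1 keeps its double bond to the chlorine-bearing carbon, now outside the ring, and C8 is the carbonyl carbon of the lactone.

Both barriers are electronic energies in the gas phase, counted from the separated molecules, on geometries from B3LYP-D3(BJ)/def2-SVP. This step's barrier reads 16.9 kcal/mol at B3LYP/def2-SVP and 9.4 kcal/mol at B3LYP-D3(BJ)/def2-SVP, a move by -7.5 kcal/mol. The class's own record, 266 steps computed alike: a median move of -6.1 kcal/mol, eight of ten from -7.6 kcal/mol to -4.8 kcal/mol: this step lies inside that span. A next step of this class computed alike: its barrier at B3LYP/def2-SVP plus the class's median, give or take 1.5 kcal/mol, is what to expect at B3LYP-D3(BJ)/def2-SVP: it held in eight of ten or more of these steps. For this step the sum is 10.8 kcal/mol and the barrier at B3LYP-D3(BJ)/def2-SVP 9.4 kcal/mol: 1.4 kcal/mol apart, within the allowance.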